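I sit down with the drawing alone, as the forecaster did: `Fc1cc(CNC(=S)CCc2ccc(cc2)C(C)(C)C)c[c:9](c1NS(=O)(C)=O)[CH:1]=[CH2:3].C1[CH:5]CCCC1>>CC(C)(c1ccc(CCC(=S)NCc2cc(c(NS(=O)(=O)C)[c:9]([CH:1][CH2:3][CH:5]3CCCCC3)c2)F)cc1)C`. The drawing shows an addition of a carbon radical to the methylene end of a vinyl arene. I read the labels and commit to them. C3 is the terminal methylene carbon. C1 is bonded to the ring carbon C9. C5 carries the unpaired electron of the cyclohexyl radical. The bond that forms is C3-C5. In the product C3-C1 drops to a single bond.

Now the forecaster's thoughts, in order. The forecaster reasoned that C3 would be attacked because the unpaired electron would then end up on C1. It expected that electron to be benzylic and delocalized into the ring. The forecaster judged the step strongly exothermic. It reasoned that a sigma bond would replace a pi bond. It concluded that the transition state should be early, with C3-C5 long. It expected only small polar assistance from the ring.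

Then comes the barrier. The forecaster pictured the two partners held in contact by dispersion with the large substrate. It reasoned that some of those contacts would be given up at the transition state. It expected floppy low modes to stiffen as the new bond formed. It concluded that both effects would raise the free energy barrier. For C3-C5 it pictured the separation of an early attack by a carbon radical on an alkene.

I leave the reasoning there and turn to the calculation. Gas-phase free energy (298 K and 1 atm, low modes after Grimme) is meant, measured from the complex of both partners. OrbMol v2 (a neural network potential) supplied both geometries and energies.

How high is the climb? The calculation gives an 8.5 kcal/mol barrier. The blind guess of 8.5 kcal/mol for the barrier turned out right to the printed digit. Only one starting conformer and arrangement of the partners was followed.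

And the energy of the step as a whole? Here I find a reaction energy of -21.7 kcal/mol, from start to end of the path.

I go to the geometry, one bond at a time. The vinyl bond comes next. The optimised structures have a C3-C1 separation of 1.33 Å in the path's first minimum, C3-C1 measuring 1.36 Å at the saddle and C3-C1 measuring 1.49 Å at the path's product end.

Now the link to the ring. The same structures give C1-C9 of length 1.47 Å at the reactant end of the path, C1-C9 measuring 1.46 Å in the transition structure and C1-C9 measuring 1.41 Å at the path's end.

One bond remains, the new one. The computed geometries show C3-C5 of length 1.55 Å at the path's end and C3-C5 measuring 2.33 Å at the saddle point. The forecast of 2.33 Å for C3-C5 turned out right to the printed digit. The potential was trained to match ωB97M-V with def2-TZVPD.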